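`CC(=O)OC[C:6](=[CH2:3])[CH2:9][O:8][C:1](C(F)(F)F)=[NH:7]`

Look first at C1, the carbon that carries the trifluoromethyl group. It has a double bond to the nitrogen N7, which bears one hydrogen, and a single bond to O8. From O8 a methylene, C9, leads to C6. C6 has a double bond to a terminal methylene, C3, and it also carries a side arm that ends in an acetate ester, so that arm stands right next to the reacting atoms.

The step as drawn is `CC(=O)OC[C:6](=[CH2:3])[CH2:9][O:8][C:1](C(F)(F)F)=[NH:7]>>CC(=O)OC[C:6]([CH2:3][NH:7][C:1](C(F)(F)F)=[O:8])=[CH2:9]`.

As drawn, from left to right, this step is a [3,3]-sigmatropic rearrangement of an allylic imidate to an amide (the Overman type).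

N7-C3 forms and O8-C9 breaks. C1-O8 rises to a double bond and N7-C1 drops to a single bond. C9-C6 rises to a double bond and C6-C3 drops to a single bond. The six reacting atoms form a ring, and at the saddle point that ring is a chair. The trifluoromethyl group stays on C1 and the acetate arm stays on C6.

How high is this climb? When a chemist quotes the barrier of one saddle point, which number is meant? What does each kind of energy make of it, and from where is it counted?

Start with the plainest count. What follows is electronic energy at ωB97M-V/def2-TZVP on geometries from B3LYP-D3(BJ)/def2-SVP in the gas phase, with each barrier counted from the reactant at its lowest located minimum, wherever nothing else is named. The calculation gives a barrier of 37.9 kcal/mol in electronic energy above the reactant at its lowest located minimum at ωB97M-V/def2-TZVP//B3LYP-D3(BJ)/def2-SVP in the gas phase.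

Putting in zero-point energy, the count comes to a barrier of 36.2 kcal/mol in electronic energy with zero-point energy above the reactant at its lowest located minimum at ωB97M-V/def2-TZVP//B3LYP-D3(BJ)/def2-SVP in the gas phase.

The enthalpy of activation is the difference in heat content between the saddle point and the starting molecule at a given temperature and constant pressure. Here the step has a barrier of 36.0 kcal/mol in enthalpy above the reactant at its lowest located minimum at ωB97M-V/def2-TZVP//B3LYP-D3(BJ)/def2-SVP in the gas phase.

Free energy comes next, with a barrier of 35.8 kcal/mol in free energy (harmonic, 1 atm) above the reactant at its lowest located minimum at ωB97M-V/def2-TZVP//B3LYP-D3(BJ)/def2-SVP in the gas phase as the result. The treatment of the low modes is a further choice, and it brings a barrier of 36.3 kcal/mol in free energy (low modes after Grimme, 1 atm) above the reactant at its lowest located minimum at ωB97M-V/def2-TZVP//B3LYP-D3(BJ)/def2-SVP in the gas phase.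

The standard state is the last choice. The harmonic treatment then gives a barrier of 35.8 kcal/mol in free energy (harmonic, 1 M) above the reactant at its lowest located minimum at ωB97M-V/def2-TZVP//B3LYP-D3(BJ)/def2-SVP in the gas phase. The Grimme treatment gives a barrier of 36.3 kcal/mol in free energy (low modes after Grimme, 1 M) above the reactant at its lowest located minimum at ωB97M-V/def2-TZVP//B3LYP-D3(BJ)/def2-SVP in the gas phase.

The reactant is one molecule, so no partners have to be brought together. All of these numbers start from the reactant at its lowest located minimum. From where else can the count begin? The path has a minimum of its own at its reactant end. Counted from there, the step has a barrier of 29.7 kcal/mol in electronic energy above the minimum at the reactant end of the path at ωB97M-V/def2-TZVP//B3LYP-D3(BJ)/def2-SVP in the gas phase.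

Where does the step lead?

The step ends with a reaction energy of -23.6 kcal/mol in electronic energy between the minima at the two ends of the path at ωB97M-V/def2-TZVP//B3LYP-D3(BJ)/def2-SVP in the gas phase.

The step shows a reaction energy of -25.9 kcal/mol in electronic energy between the minima at the two ends of the path at B3LYP-D3(BJ)/def2-SVP in the gas phase.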